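The bonds to look for in `C[C:9](=O)[C@@:8]1(C)[CH:1]=[CH:4][C:7](c2ccccc2F)=[CH:2]1>>C[C:9](=O)[C@@H:1]1[C:8](C)=[CH:2][C:7](c2ccccc2F)=[CH:4]1` are C9-C1, which has to be made, and C9-C8, which has to be broken. The step drawn here, read from left to right, is a [1,5]-sigmatropic shift of an acyl group around a cyclopentadiene ring.

The reactant `C[C:9](=O)[C@@:8]1(C)[CH:1]=[CH:4][C:7](c2ccccc2F)=[CH:2]1` is a five-membered carbon ring. Going round it, the atoms run C8, C1, C4, C7, C2 and back to C8. C8 is the one ring carbon without a double bond, and it has no hydrogen. It carries a methyl group and an acetyl group, whose carbonyl carbon is C9. With the two ring neighbours, that makes four different carbon groups on C8, and C8 is a stereocentre. One ring double bond joins C1 and C4, and the other joins C7 and C2. C1, C4 and C2 each bear one hydrogen, and C7 carries an ortho-fluorophenyl group. The acetyl group is held to the ring through C9 alone. Its oxygen and its methyl group stay on C9 on both sides of the arrow, and the ring keeps its five atoms. C1 is a ring neighbour of C8, and C9-C8 breaks as C9-C1 forms.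

The product `C[C:9](=O)[C@H:1]1[CH:4]=[C:7](c2ccccc2F)[CH:2]=[C:8]1C` has its new double bonds at C8-C2 and C4-C7, while C1-C4 and C7-C2 are now single bonds. C1 now bears the acetyl group and its one hydrogen, and it is the new stereocentre. C8 keeps its methyl group and has lost its acetyl group.

Barriers from the reactant at its lowest located minimum, in electronic energy, in the gas phase, on geometries optimised at B3LYP-D3(BJ)/def2-SVP. The barrier of this step: 19.1 kcal/mol at B3LYP-D3(BJ)/def2-SVP; 21.7 kcal/mol at ωB97M-V/def2-TZVP; the move, +2.6 kcal/mol. The 136 steps of its class computed alike show +2.2 kcal/mol in the median for that change, eight of ten between 0.0 kcal/mol and +3.3 kcal/mol: this step lies inside that span. In eight of ten or more of these steps the class's median, added to the barrier at B3LYP-D3(BJ)/def2-SVP, gave the barrier at ωB97M-V/def2-TZVP to within 2.2 kcal/mol: on a next step of the class computed alike allow for that much. On this step itself 19.1 kcal/mol with the median added gives 21.3 kcal/mol, 0.4 kcal/mol from the 21.7 kcal/mol at ωB97M-V/def2-TZVP: within that allowance; without the median added the miss is 2.6 kcal/mol; this step is one of the 136 steps counted.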